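Bonds to make and break, read off the drawn step `CC(C)c1ccc(NC(=O)c2csc([C@@H](C(C)C)[OH:1])n2)cc1.CN(C)c1cc[n+:5]([C:7](C)=O)cc1.CC(C)[C:4](=O)[O-:9]>>CC(C)c1ccc(NC(=O)c2csc([C@@H](C(C)C)[O:1][C:7](C)=O)n2)cc1.CC(C)[C:4](=O)[OH:9].CN(C)c1cc[n:5]cc1`: O1-C7 forms, H1-O9 forms, C7-N5 breaks, O1-H1 breaks. The step is an acyl transfer from an acyl pyridinium ion to an alcohol, with a carboxylate taking the proton.

Now the neighbours of the reacting atoms. O1 is the hydroxyl oxygen of the substrate, and H1 is the hydrogen on it. The carbon holding O1 is a stereocentre, and it also bears an isopropyl group and a ring containing sulfur and nitrogen. That ring carries the amide group. C7 is the acetyl carbon of the acetyl dimethylaminopyridinium: it holds a methyl group and a carbonyl oxygen, and it sits on N5, the ring nitrogen with the formal positive charge. The dimethylamino group stands on the ring carbon opposite N5. O9 is the oxygen of the isobutyrate that bears the formal negative charge, and it sits on C4, which also carries an isopropyl group.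

Note for the bonds: the bond orders are Wiberg's, computed with GFN2-xTB.

Open questions for the transition state. How long are the forming and breaking bonds there? How far has O1 closed on C7, and how much of C7-N5 remains? Does H1 stand nearer O1 or nearer O9? And what does C4-O9 look like in the carboxylate?

The optimised structure has 2.01 Å for O1-C7 and 1.06 Å for H1-O9 and 1.51 Å for C7-N5 and 1.47 Å for O1-H1 in the transition structure. Reference values for the bonds that break are C7-N5 measuring 1.45 Å at the start of the path and O1-H1 measuring 1.00 Å at the path's start. For the bonds that form, the reference values are O1-C7 measuring 1.35 Å at the product end of the path and H1-O9 measuring 0.98 Å at the path's product end.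

Around C7, the computation yields O1-C7 with a bond order of 0.33 in the transition state and C7-N5 with a bond order of 0.85. Around H1, it has O1-H1 with a bond order of 0.19 and H1-O9 with a bond order of 0.65. On the isobutyrate there is C4-O9 with a bond order of 1.21.

Now the energy questions: how high is the step, and where does it land? The zero is the starting minimum, with gas-phase electronic energy; at the start of the path the molecules form one complex. A neural network potential named OrbMol v2 provided energies and coordinates. The potential mimics ωB97M-V/def2-TZVPD. Electronic energies were corrected by a small network taught on similar steps at the potential's target DFT level. This step has a barrier that comes to 11.6 kcal/mol. It closes with an energy of reaction of -11.6 kcal/mol from one end of the path to the other, the products staying together as one complex. The barrier is counted from a single arrangement and conformer of the partners, and a lower one is not ruled out. Electronic energies include no zero-point energy, while a hydrogen moves in this step. The drawing leaves out a hydrogen bond from the former H1 to a ring nitrogen (three bonds from O1), present at the end. The drawing leaves out a hydrogen bond from a hydrogen on nitrogen that stays on its atom to O9, present at the start and at the end. The path ends with the pyridine off the carbon, and a shallow adduct in between cannot be ruled out at the reference level.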